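Start with the groups in this step: `CC[C:4]([CH:3]=[CH2:8])=[CH2:5].CO/[CH:1]=[CH:7]/C#N>>CC[C:4]1=[CH:3][CH2:8][C@@H:1](OC)[C@H:7](C#N)[CH2:5]1`. What sits on the reacting atoms? In the left-hand molecule an ethyl group stands on C4, C3 bears only hydrogen, and the two methylene ends, C5 and C8, carry no substituent. In the other partner each alkene carbon has one substituent: a methoxy group on C1 and a cyano group on C7.

Which bonds have to form? C8-C1 and C5-C7, so a ring of six carbons closes in the product: C1, C7, C5, C4, C3, C8. Inside that ring, C3-C4 rises to a double bond, while C8-C3, C4-C5 and C1-C7 each drop to a single bond. The step drawn here, read from left to right, is a Diels-Alder reaction.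

At the saddle point the reacting atoms form a ring of six atoms, and its shape is exo, with the cyano group as the reference. The saddle point and the minima on both sides were optimised at B3LYP-D3(BJ)/def2-SVP, and each of the other levels you will meet is a single point on those geometries. How high is the barrier, and what number does each level give for this one saddle point?

Throughout, energies are given in electronic energy at B3LYP-D3(BJ)/def2-SVP in the gas phase and a barrier is counted from the separated molecules, unless something else is named. The calculation gives a barrier that comes to 20.2 kcal/mol in electronic energy above the separated molecules at B3LYP-D3(BJ)/def2-SVP in the gas phase.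

Now take the single points, one level after another. You get a barrier that comes to 23.6 kcal/mol in electronic energy above the separated molecules at M06-2X/6-311+G(d,p)//B3LYP-D3(BJ)/def2-SVP in the gas phase. Next comes a barrier that comes to 20.5 kcal/mol in electronic energy above the separated molecules at PBE0-D3(BJ)/def2-TZVP//B3LYP-D3(BJ)/def2-SVP in the gas phase. The third single point yields a barrier that comes to 26.3 kcal/mol in electronic energy above the separated molecules at ωB97M-V/def2-TZVP//B3LYP-D3(BJ)/def2-SVP in the gas phase.

Now the reaction energies. You begin with a reaction energy of -39.4 kcal/mol in electronic energy between the separate, relaxed molecules of the two sides at B3LYP-D3(BJ)/def2-SVP in the gas phase. Beside it stands a reaction energy of -41.5 kcal/mol in electronic energy between the separate, relaxed molecules of the two sides at M06-2X/6-311+G(d,p)//B3LYP-D3(BJ)/def2-SVP in the gas phase. Then you have a reaction energy of -43.2 kcal/mol in electronic energy between the separate, relaxed molecules of the two sides at PBE0-D3(BJ)/def2-TZVP//B3LYP-D3(BJ)/def2-SVP in the gas phase. The remaining single point yields a reaction energy of -41.8 kcal/mol in electronic energy between the separate, relaxed molecules of the two sides at ωB97M-V/def2-TZVP//B3LYP-D3(BJ)/def2-SVP in the gas phase.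

And the barrier, level against level? Keep the same order of levels. Going from B3LYP-D3(BJ)/def2-SVP to M06-2X/6-311+G(d,p)//B3LYP-D3(BJ)/def2-SVP, in electronic energy in the gas phase, raises the barrier, counted from the separated molecules, by 3.4 kcal/mol. Then, going from B3LYP-D3(BJ)/def2-SVP to PBE0-D3(BJ)/def2-TZVP//B3LYP-D3(BJ)/def2-SVP, in electronic energy in the gas phase, moves the barrier, counted from the separated molecules, by 0.3 kcal/mol: the two values count as about the same. Finally, going from B3LYP-D3(BJ)/def2-SVP to ωB97M-V/def2-TZVP//B3LYP-D3(BJ)/def2-SVP, in electronic energy in the gas phase, raises the barrier, counted from the separated molecules, by 6.1 kcal/mol.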